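Look at the drawing before anything else, and at what sits on the reacting atoms: `CC(=O)[CH:1]=[N+:3]=[N-:5].FC(F)(F)[N:8]=[CH2:7]>>CC(=O)[C@H:1]1[N:3]=[N:5][N:8](C(F)(F)F)[CH2:7]1`. C1 bears one hydrogen and a carbonyl group that carries a methyl group, and C1 is double-bonded to N3. N3 has a formal positive charge, and the terminal N5 has a formal negative one. On the other molecule, C7 is a methylene end, double-bonded to N8, and N8 carries the trifluoromethyl group. Partner A is `CC(=O)[CH:1]=[N+:3]=[N-:5]`, which bears C1, N3 and N5, and partner B is `[CH2:7]=[N:8]C(F)(F)F`, which bears C7 and N8.

The step drawn here, read from left to right, is a 1,3-dipolar cycloaddition of a diazo compound to an imine.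

What has to change? Two bonds form: C1-C7 and N5-N8. C1-N3 drops to a single bond, and so does C7-N8. The product is a ring of five atoms: C1, N3, N5, N8 and C7. So you have three questions to carry forward. Do the two new bonds grow at the same pace? Is there an intermediate on the way? Which partner gives electrons?

Start at the saddle point, where the reacting atoms form a ring of five atoms, s-trans at the carbonyl group on C1. How long are the forming bonds there? The optimised structure has 1.97 Å for C1-C7 and 2.30 Å for N5-N8 at the transition state. At the other end of the path, the ring shows a C1-C7 distance of 1.53 Å at the product end of the path and an N5-N8 distance of 1.38 Å.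

How far has each bond come? By bond order is meant the Wiberg bond order in the IAO basis, by charge the IAO charge, at B3LYP-D3(BJ)/def2-SVP. The calculation finds a C1-C7 bond order of 0.51 at the transition state and an N5-N8 bond order of 0.26. What of the bonds already present? The same structure carries a C1-N3 bond order of 1.14, a C7-N8 bond order of 1.45 and an N3-N5 bond order of 2.40. In terms of progress, C1-C7 stands at 51% of its change in bond order, and N5-N8 stands at 23% of its change in bond order. Along the path N5-N8 lags behind C1-C7, and the computed structure has a synchronicity of 0.63 at the transition state.

Where does that place the saddle point between the two ends? The two forming bonds have made 37% of their change in bond order on average at the transition state; this is an early transition state. And the intermediate? The path has a single stage.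

Now the electrons. Partner A has given up 0.25 e of charge at the transition state, and partner B has taken up 0.25 e of charge at the transition state. On the orbital side, the gap from the HOMO of partner A to the LUMO of partner B at B3LYP-D3(BJ)/def2-SVP, 5.2 eV, is smaller than the gap from the HOMO of partner B to the LUMO of partner A at B3LYP-D3(BJ)/def2-SVP, 6.2 eV.

How high is the climb? Barriers are counted from the complex of the two partners; unless something else is named they are given in free energy (low modes after Grimme, 1 M), in the gas phase, at ωB97M-V/def2-TZVP//B3LYP-D3(BJ)/def2-SVP. The calculation gives a barrier in free energy (low modes after Grimme, 1 M) above the complex of the two partners at ωB97M-V/def2-TZVP//B3LYP-D3(BJ)/def2-SVP in the gas phase that comes to 21.7 kcal/mol.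

And where does the step end? The ring closes with a -10.4 kcal/mol reaction energy in free energy (low modes after Grimme, 1 M) between the minima at the two ends of the path at ωB97M-V/def2-TZVP//B3LYP-D3(BJ)/def2-SVP in the gas phase.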